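`C[C:7]([O:9][C@@H:2](OC(F)(F)F)[CH:1]=[CH2:4])=[CH2:3]`

Six reacting atoms make up the ring in which the bonds change: C3, C7, O9, C2, C1 and C4, with the ring completed by the contact between C4 and C3, and at the transition state this ring is a boat. The reactant, `C[C:7]([O:9][C@@H:2](OC(F)(F)F)[CH:1]=[CH2:4])=[CH2:3]`, is an open-chain ether in which O9 joins C7 to C2. C7 is doubly bonded to the methylene end C3, and C1 is doubly bonded to the methylene end C4. C3 and C4 carry hydrogens alone and are unconnected in the reactant. Two of the ring atoms carry a group other than hydrogen: C7 bears the methyl group and C2 bears the trifluoromethoxy group. O9 stands between these two atoms. C2 is a stereocentre, with one hydrogen, C1 and two oxygens on it: O9 and the oxygen of the trifluoromethoxy group.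

In the reaction, C3-C4 forms and O9-C2 breaks. C7-O9 rises to a double bond, and C2-C1 rises to a double bond. C3-C7 drops to a single bond, and C1-C4 drops to a single bond.

The product, `C[C:7](=[O:9])[CH2:3][CH2:4]/[CH:1]=[CH:2]/OC(F)(F)F`, is an open-chain ketone and an isomer of the reactant. O9 is now the carbonyl oxygen on C7, and the methyl group remains on that carbon. C3 and C4 are two adjacent methylene groups, which link C7 to C1. C1 and C2 share a double bond, drawn trans, and each carries one hydrogen. The trifluoromethoxy group remains on C2, which is no stereocentre in the product. It stands at the far end of the chain from the carbonyl oxygen, with the five carbons C7, C3, C4, C1 and C2 between the two oxygens.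

A card of this reaction's class is counted over 31 reactions that we have computed ourselves, each with a path that joins its two ends; each is, as drawn, a Claisen-type [3,3]-sigmatropic rearrangement of an allyl vinyl or allyl aryl ether, sulfide or amine; all of them are computed here along the path that passes through a boat-shaped saddle point and forms the new stereogenic double bond in the (E) form, start from a 2,4-disubstituted allyl vinyl ether, and vary in the group on the oxygen-bearing allyl carbon, with a methyl group on the oxygen-bearing vinyl carbon. At ωB97M-V/def2-TZVP//B3LYP-D3(BJ)/def2-SVP in the gas phase, all energies are electronic; a barrier counts from the minimum at the reactant end of the path. The card's median barrier is 30.1 kcal/mol, and eight of ten of its barriers lie between 27.0 kcal/mol and 34.2 kcal/mol. The card's test on itself: each member is left out in turn and given the median of the others; the mean absolute error is 3.1 kcal/mol, and 13% of the estimates lie within two kcal/mol. The card's estimate for this reaction, made without it, comes to 29.8 kcal/mol. Calculated, the barrier is 34.7 kcal/mol. Among the card's barriers this one lies over the upper end of the span that holds eight of ten. At 4.9 kcal/mol too low, the estimate's miss is larger than the card's mean error of 3.1 kcal/mol. At the saddle point, C3-C4: between 2.44 Å and 2.60 Å in eight of ten of the card's reactions, 2.52 Å by the card's estimate, 2.43 Å in the calculation; O9-C2: between 1.95 Å and 2.00 Å in eight of ten of the card's reactions, 1.98 Å by the card's estimate, 1.94 Å in the calculation. As judged by how far its bonds have changed, the saddle point is central.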